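`[CH2:1]=[CH:7][CH:2]=[CH2:3].Brc1ccc(C[CH:4]=[O:5])cc1`

We change one thing on the board: the hydrogen on C1 of the diene gives way to a methyl group. Let us draw both reactions side by side, the hydrogen member as `[CH2:1]=[CH:7][CH:2]=[CH2:3].Brc1ccc(C[CH:4]=[O:5])cc1>>Brc1ccc(C[C@H:4]2[CH2:1][CH:7]=[CH:2][CH2:3][O:5]2)cc1` and the methyl member as `C/[CH:1]=[CH:7]/[CH:2]=[CH2:3].Brc1ccc(C[CH:4]=[O:5])cc1>>C[C@H:1]1[CH:7]=[CH:2][CH2:3][O:5][C@@H:4]1Cc1ccc(Br)cc1`. The partner does not change: it is `[O:5]=[CH:4]Cc1ccc(Br)cc1`, with C4 doubly bonded to O5. Reading across the arrow, we see that C1-C4 forms, C3-O5 forms, and a ring of six atoms closes. C4-O5 drops to a single bond, C1-C7 and C2-C3 drop to single bonds, and C7-C2 rises to a double bond. The methyl group stands directly on C1, an atom that gains a bond, while C3, at the other end of the diene, carries the other new bond.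

Two questions go on the board. What does the group do to the barrier? And what does it do to each new bond at the transition state?

We need energies now. Here the level is ωB97M-V/def2-TZVP//B3LYP-D3(BJ)/def2-SVP in the gas phase, energies are told in electronic energy and a barrier is measured from the separated molecules, save where something else is named. With that settled, from the hydrogen member to the methyl member the barrier in electronic energy above the separated molecules at ωB97M-V/def2-TZVP//B3LYP-D3(BJ)/def2-SVP in the gas phase goes up by 1.3 kcal/mol, from 24.4 kcal/mol to 25.7 kcal/mol.

Let us look at the two saddle points, beginning with the bond at the carbon that carries the group. C1-C4 at the transition state of the methyl member, 2.09 Å, is longer than that bond at the transition state of the hydrogen member, 2.05 Å. Now we look across to the other end of the diene, at the bond joining C3 to O5. C3-O5 at the transition state of the methyl member, 1.99 Å, is shorter than that bond at the transition state of the hydrogen member, 2.05 Å.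

For the progress of these bonds we need a yardstick: bond orders are Wiberg bond orders in the IAO basis, at B3LYP-D3(BJ)/def2-SVP. How far have the two forming bonds come? The mean share of their change in bond order that the two forming bonds have made at the transition state of the hydrogen member, 42%, and that at the transition state of the methyl member, 43%, are about the same. And how evenly do they change? The synchronicity at the transition state of the methyl member, 0.92, is larger than that at the transition state of the hydrogen member, 0.86. As for the place of the saddle point on the path, the transition state is central in both members.

Where does the step end? The reaction energy in electronic energy between the separate, relaxed molecules of the two sides at ωB97M-V/def2-TZVP//B3LYP-D3(BJ)/def2-SVP in the gas phase for the methyl member, -27.5 kcal/mol, is higher than that for the hydrogen member, -28.8 kcal/mol.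

We can put one further pair of barriers beside the first pair. The hydrogen member has a barrier of 18.5 kcal/mol in electronic energy above the separated molecules at B3LYP-D3(BJ)/def2-SVP in the gas phase for the hydrogen member. The methyl member has a barrier of 19.5 kcal/mol in electronic energy above the separated molecules at B3LYP-D3(BJ)/def2-SVP in the gas phase for the methyl member. Each member's transition state is the exo one; the endo paths are not compared here.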